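`C[C:2]#[N+:9][O-:5].CC(=O)/[CH:7]=[CH:6]/C(F)(F)F`

Student: When these two molecules join into a ring, what do the atoms and the energy do along the way?

Let us start with the bonds. Two new bonds are needed: C2-C7 forms, and O5-C6 forms. No bond is drawn as broken. The partners are `C[C:2]#[N+:9][O-:5]` and `CC(=O)/[CH:7]=[CH:6]/C(F)(F)F`, and what comes out is `CC(=O)[C@@H:7]1[C:2](C)=[N:9][O:5][C@H:6]1C(F)(F)F`. In the partner that holds nitrogen, C2 carries a methyl group and is triply bonded to N9, which bears a positive formal charge, while O5 on the other side of N9 bears the negative one. In the other partner C7 and C6 are joined by a double bond; C7 carries the acetyl group and C6 the trifluoromethyl group. Now read the product. C2-N9 drops to a double bond there. C7-C6 drops to a single bond. N9 and O5 stay neighbours. Going round the product ring you meet C7, C2, N9, O5 and C6, so it is a ring of five atoms, and the formal charges are gone.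

That leaves the questions the drawing cannot settle. Where along the path does the transition state lie? How high is it? How do the two new bonds stand relative to each other at the top?

To follow the path we need two conventions. For the energies, barriers are counted from the complex of the two partners; unless something else is named they are given in electronic energy, in the gas phase, at B3LYP-D3(BJ)/def2-SVP. For the bonds, bond orders are Wiberg bond orders in the IAO basis.

Begin at the reactant end, and look at the two gaps that have to close, the one between the carbon atoms and the one between oxygen and carbon: at 1% of the stretch of the path in which the bonds change the electronic energy at B3LYP-D3(BJ)/def2-SVP in the gas phase is 5.6 kcal/mol above the complex of the two partners, with C2-C7 at 2.68 Å (bond order 0.04), O5-C6 at 2.50 Å (0.07).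

The next thing to locate is the top of the profile. According to the calculation, the transition state lies at 41% of the stretch of the path in which the bonds change. The reacting atoms form a ring of five atoms there, with the acetyl carbonyl group s-trans to the C7-C6 double bond. On the matter of its position, judged by how far the bond changes have come, the transition state is early. For the two new bonds, C2-C7 and O5-C6 are about equally far along at the transition state.

Now move on past the top and look again at the same two distances and their bond orders, keeping an eye on the energy as well: at 51% of the stretch of the path in which the bonds change the electronic energy at B3LYP-D3(BJ)/def2-SVP in the gas phase is 12.2 kcal/mol above the complex of the two partners, with C2-C7 at 2.07 Å (bond order 0.43), O5-C6 at 2.08 Å (0.39).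

You may also ask whether the bond changes come in separate portions. Here along the path the bonds change in one stage.

What remains is the height. The path's own top corresponds to a 13.3 kcal/mol barrier in electronic energy above the complex of the two partners at B3LYP-D3(BJ)/def2-SVP in the gas phase. Energies recomputed on the same geometries give a 15.4 kcal/mol barrier in electronic energy above the complex of the two partners at ωB97M-V/def2-TZVP//B3LYP-D3(BJ)/def2-SVP in the gas phase.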